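Which bonds have to be made and broken to carry `CC[C+:1]([CH:9]=[CH2:2])[C:3](OC)=[CH2:4]>>CC[C:1]1=[C:3](OC)[CH2:4][CH2:2][CH+:9]1` from left to right, and what should I allow for on the barrier of a step like this?

The step drawn here, read from left to right, is a 4 pi electrocyclic ring closure of a pentadienyl cation.

One bond has to be made, C2-C4, between two carbons that are not bonded in the reactant. No bond has to be broken outright: C2-C9 drops to a single bond, and C3-C4 drops to a single bond. Now read the reactant along its open chain of five carbons. C2 is the terminal methylene of a vinyl group, and C9 is the inner carbon of that vinyl group, bearing one hydrogen. C9 is attached to C1, the carbon that carries the formal positive charge as drawn. C1 also bears an ethyl group and is attached to C3. C3 carries a methoxy group through its oxygen and is doubly bonded to C4, the second terminal methylene. Both ends of the chain, C2 and C4, are therefore unsubstituted methylene carbons, while the two substituents stand on inner carbons: the ethyl group on C1 and the methoxy group on C3. No bond of either substituent stands among those that change.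

The product `CC[C:1]1=[C:3](OC)[CH2:4][CH2:2][CH+:9]1` holds a new five-membered ring of C1, C3, C4, C2 and C9, closed by the new bond C2-C4. C1 and C3, with their ethyl and methoxy groups, are now joined by a double bond, C4 and C2 are ring methylene carbons, and C9, with its one hydrogen, bears the formal positive charge.

Barriers from the reactant at its lowest located minimum, in electronic energy, in the gas phase, on geometries optimised at B3LYP-D3(BJ)/def2-SVP.

4.9 kcal/mol at B3LYP/def2-SVP, 4.7 kcal/mol at B3LYP-D3(BJ)/def2-SVP: this step's barrier moves by -0.2 kcal/mol between the two.

The 188 steps of its class computed alike show -1.3 kcal/mol in the median for that change, eight of ten between -2.4 kcal/mol and -0.2 kcal/mol: this step lies at the upper edge of that span.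

In eight of ten or more of these steps the class's median, added to the barrier at B3LYP/def2-SVP, gave the barrier at B3LYP-D3(BJ)/def2-SVP to within 1.1 kcal/mol: on a next step of the class computed alike allow for that much.

For this step the sum is 3.6 kcal/mol and the barrier at B3LYP-D3(BJ)/def2-SVP 4.7 kcal/mol: 1.1 kcal/mol apart, within the allowance; without the median added the miss is 0.2 kcal/mol; this step is itself among the 188 steps counted.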